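`COC(=O)O[C:1](=[CH2:5])[CH2:2][O:4][C:6]#[N:7]>>COC(=O)O[C:1]([CH2:5][N:7]=[C:6]=[O:4])=[CH2:2]`

`FC(F)(F)[C:1](=[CH2:5])[CH2:2][O:4][C:6]#[N:7]>>FC(F)(F)[C:1]([CH2:5][N:7]=[C:6]=[O:4])=[CH2:2]`

As drawn, from left to right, either reaction is a [3,3]-sigmatropic rearrangement of an allylic cyanate or thiocyanate to an isocyanate or isothiocyanate.

The methoxycarbonyloxy member and the trifluoromethyl member share one skeleton: an allylic cyanate whose three-carbon unit runs from the methylene end C5 through C1 to the methylene C2, with a double bond joining C1 and C5. C2 carries the oxygen O4, and O4 is bonded to C6, the carbon of the cyano group, whose nitrogen N7 is joined to C6 by a triple bond. The reacting atoms make up a chain of six, from C5 to N7. In both reactions one bond forms, N7-C5, and one breaks, O4-C2. In the same step C1-C5 drops to a single bond, C2-C1 rises to a double bond, C6-O4 rises to a double bond and N7-C6 drops to a double bond. The one group that is changed sits on C1: the methoxycarbonyloxy group, bonded through an oxygen atom, in the methoxycarbonyloxy member, and the trifluoromethyl group in the trifluoromethyl member. C1 neither gains nor loses a drawn bond; it stands next to C5 and C2, the carbon atoms where that happens. Each product is an allylic isocyanate: N7 sits on C5, with double bonds from N7 to C6 and from C6 to O4, and C2 is now the methylene end of the double bond.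

At 1.0 kcal/mol or less a gap counts as too close to call; the two barriers have the same kind of zero: the reactant at its lowest located minimum; each structure is the one optimised at B3LYP-D3(BJ)/def2-SVP, whatever the level of its energy; every barrier below is an electronic energy in the gas phase.

At B3LYP-D3(BJ)/def2-SVP, the methoxycarbonyloxy member has a barrier of 18.9 kcal/mol and the trifluoromethyl member one of 16.2 kcal/mol, a gap of 2.7 kcal/mol with the trifluoromethyl member as the lower.

At B3LYP-D3(BJ)/def2-TZVP one finds a barrier of 15.1 kcal/mol for the methoxycarbonyloxy member and of 13.9 kcal/mol for the trifluoromethyl member; between the two lies a gap of 1.2 kcal/mol, the trifluoromethyl member being the lower.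

The methoxycarbonyloxy member's barrier moves by -3.8 kcal/mol from B3LYP-D3(BJ)/def2-SVP to B3LYP-D3(BJ)/def2-TZVP, the trifluoromethyl member's by -2.3 kcal/mol; the trifluoromethyl member's barrier less the methoxycarbonyloxy member's makes a gap of -2.7 kcal/mol before the change and of -1.2 kcal/mol after, a move of 1.5 kcal/mol.

Among 206 counted pairs that 148 reactions of the class form, the sizes of the moves have these medians: 2.0 kcal/mol for a barrier, 0.4 kcal/mol for a gap; for eight of ten gaps the move is 0.7 kcal/mol or less; 141 of the pairs have a gap that is called at B3LYP-D3(BJ)/def2-SVP: at B3LYP-D3(BJ)/def2-TZVP the order is kept in 134 of these, turned round in none and too close to call in 7; the count takes in this pair too.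

When a further pair of the class is taken up, take the gap at B3LYP-D3(BJ)/def2-SVP as the estimate of the gap at B3LYP-D3(BJ)/def2-TZVP, usually to within 0.7 kcal/mol; a barrier by itself moves by 2.0 kcal/mol in the median, at least twice as far as a gap (0.4 kcal/mol); none of these numbers says how accurate either level is.

This pair's own move of the gap, 1.5 kcal/mol, lies beyond the 0.7 kcal/mol that covers eight cases of ten; and the order stands: the lower barrier is the trifluoromethyl member's at B3LYP-D3(BJ)/def2-SVP and at B3LYP-D3(BJ)/def2-TZVP.

How often such an estimate holds was counted on some computed cases of the class; for further cases it may hold less often.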